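What happens, bond by bond, in the step `O=[C:1]=[C:2](F)F.CC(C)(C)[C:4]#[CH:8]>>CC(C)(C)[C:4]1=[CH:8][C:2](F)(F)[C:1]1=O`, and how high is its barrier?

In the drawn structures, C2 carries two fluorine atoms and is doubly bonded to C1, and C1 is doubly bonded to the oxygen atom. C4 carries the tert-butyl group and is triply bonded to C8, and C8 carries a single hydrogen atom. Two bonds form, C2-C8 and C1-C4. C2-C1 drops to a single bond. C4-C8 drops to a double bond. Both fluorine atoms stay on C2, the tert-butyl group stays on C4, and the oxygen atom stays on C1. The drawn product holds a four-membered ring.

As drawn, from left to right, this step is a [2+2] cycloaddition of a ketene with an alkyne to a cyclobutenone.

From the structures one would expect C1 to be the electrophilic centre, with the two fluorine atoms on C2 making it more electrophilic still. The forecaster reasoned that the alkyne pi system would attack C1 first and that C1-C4 should form ahead of C2-C8. The forecaster assumed that an alkyne would be a poorer partner for a ketene than an alkene, and it judged the barrier from that. The forecaster pictured C1-C4 largely formed at the transition state and C2-C8 very long, and it concluded that the transition state would be central. The forecaster reasoned that C2-C8 would form well after the barrier was passed, and it concluded that the path would have one transition state and run in two stages.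

Now to the calculation. Bond orders are Wiberg bond orders in the IAO basis and charges are IAO charges. Energies are given in electronic energy at B3LYP-D3(BJ)/def2-SVP in the gas phase, unless something else is named, and a barrier is counted from the complex of the two partners.

For C2-C8 and C1-C4, 1% into the stretch of the path in which the bonds change, the electronic energy at B3LYP-D3(BJ)/def2-SVP in the gas phase stands at 3.8 kcal/mol above the complex of the two partners; C2-C8 is 2.88 Å long (bond order 0.02), C1-C4 is 2.40 Å long (0.10).

Where does the transition state lie? The transition state lies at 19% of the stretch of the path in which the bonds change. At the transition state, C2-C8 is less advanced than C1-C4. The blind forecast that the transition state would be central does not hold: judged by how far the bond changes have come at the transition state, 22% on average (under 40% early, over 60% late), the transition state is early; the per cent of the stretch says where it lies on the way, which is another measure.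

How high is the barrier? The calculation gives a barrier in electronic energy above the complex of the two partners at ωB97M-V/def2-TZVP//B3LYP-D3(BJ)/def2-SVP in the gas phase that comes to 9.3 kcal/mol. The path itself has a barrier in electronic energy above the complex of the two partners at B3LYP-D3(BJ)/def2-SVP in the gas phase that comes to 7.0 kcal/mol. The blind forecast of 26.0 kcal/mol for the barrier in electronic energy above the complex of the two partners at B3LYP-D3(BJ)/def2-SVP in the gas phase was 19.0 kcal/mol too high.

Do the two new bonds change together or one after the other? C1-C4 reaches half of its change at 24% of the stretch of the path in which the bonds change; C2-C8 reaches half of its change at 67% of that stretch. As to the sequence, the blind forecast that C1-C4 would change before C2-C8 along the path holds: along the path C1-C4 changes before C2-C8. The forecast that the path would run in two stages does not hold: along the path the bonds change in one stage.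

For the same two bonds, 99% into the stretch of the path in which the bonds change, the electronic energy at B3LYP-D3(BJ)/def2-SVP in the gas phase stands at 33.6 kcal/mol below the complex of the two partners; C2-C8 is 1.62 Å long (bond order 0.92), C1-C4 is 1.49 Å long (0.97).

At 99% of that stretch the path is not yet at its end: the energy there lies 35.9 kcal/mol above the minimum at the product end of the path. The step shows a reaction energy in electronic energy between the minima at the two ends of the path at B3LYP-D3(BJ)/def2-SVP in the gas phase that comes to -69.5 kcal/mol.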